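`c1csc([C:7]#[N+:8][O-:9])c1.COC(=O)[C:4](F)=[CH2:1]`

I have two bonds to make and none to break outright: C7-C1 and O9-C4. The step as drawn is `c1csc([C:7]#[N+:8][O-:9])c1.COC(=O)[C:4](F)=[CH2:1]>>COC(=O)[C@@:4]1(F)[O:9][N:8]=[C:7](c2cccs2)[CH2:1]1`. I take the partners one at a time. In `[O-:9][N+:8]#[C:7]c1cccs1` the reacting chain is C7, N8, O9: C7 carries the thiophene ring, N8 bears the formal plus charge and O9 the formal minus charge. In `[CH2:1]=[C:4](F)C(=O)OC` the double bond is C1-C4: C1 is a methylene end, and C4 holds the fluorine and the ester group. The step drawn here, read from left to right, is a 1,3-dipolar cycloaddition of a nitrile oxide to an alkene.

I write down the outcome, `COC(=O)[C@:4]1(F)[CH2:1][C:7](c2cccs2)=[N:8][O:9]1`. C7 joins C1 and O9 joins C4, so a ring closes. I walk round it: O9, N8, C7, C1, C4, five atoms. So C7 and O9 are the two ends of the chain, and C1 and C4 are the two ends of the double bond. N8 stands in the middle and takes no new partner. C1-C4 drops to a single bond. C7-N8 is drawn triple on the left and double on the right. O9-N8 is drawn single on both sides. C4 now carries four different groups: O9, fluorine, the ester group and C1. The thiophene ring and the ester group stay as drawn.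

The drawing is done. The energy and the timing come from the calculation. I fix the conventions. What follows is electronic energy at B3LYP-D3(BJ)/def2-SVP in the gas phase, with each barrier counted from the complex of the two partners, wherever nothing else is named. The charges are IAO charges and the bond orders are of Wiberg's kind, in the IAO basis.

I start with the distances C7-C1 and O9-C4. Once 3% of the stretch of the path in which the bonds change lies behind, the electronic energy at B3LYP-D3(BJ)/def2-SVP in the gas phase has come to 10.7 kcal/mol above the complex of the two partners; C7-C1 measures 2.51 Å (bond order 0.07), O9-C4 measures 2.64 Å (0.04).

How high is the climb? The climb comes out as a barrier of 15.4 kcal/mol at B3LYP-D3(BJ)/def2-SVP in the gas phase, in electronic energy, above the complex of the two partners. Beside it stands a barrier of 17.6 kcal/mol at ωB97M-V/def2-TZVP//B3LYP-D3(BJ)/def2-SVP in the gas phase, in electronic energy, above the complex of the two partners.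

Where does the transition state lie? The transition state comes at 28% of the stretch of the path in which the bonds change.

How far have the two forming bonds changed there? The two forming bonds have made 24% of their change in bond order at the transition state, on average: by that measure (under 40% early, over 60% late) it is early; where it lies on the way, in per cent of the stretch, is another measure. At the transition state the reacting atoms form a ring of five atoms, and the shape is s-cis: the carbonyl oxygen of the ester group on C4 stands on the same side of its bond to C4 as the double bond C1-C4.

Do C7-C1 and O9-C4 change together or one after the other? Along the path O9-C4 lags behind C7-C1. C7-C1 has made half of its change by 39% of the stretch of the path in which the bonds change, and O9-C4 has made half of its change by 62% of that stretch. The path runs in one stage.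

I turn to C7-C1 and O9-C4 one more time. Once 99% of the stretch of the path in which the bonds change lies behind, the electronic energy at B3LYP-D3(BJ)/def2-SVP in the gas phase has come to 32.3 kcal/mol below the complex of the two partners; C7-C1 measures 1.53 Å (bond order 0.98), O9-C4 measures 1.53 Å (0.87).

The point at 99% of that stretch is not the path's end: its energy stands 6.7 kcal/mol above the minimum at the product end of the path. The step comes with a reaction energy of -39.0 kcal/mol at B3LYP-D3(BJ)/def2-SVP in the gas phase, in electronic energy, between the minima at the two ends of the path. On the same geometries the more reliable ωB97M-V/def2-TZVP gives this step a reaction energy of -50.1 kcal/mol.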